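In `N#Cc1ccc([C@H:2]2[CH:1]=[CH:8][CH2:9][S@:7](=O)[O:4]2)cc1`, a ring of six atoms, C2 carries the para-cyanophenyl group and is bonded to O4 and C1. C1 and C8 share the ring's double bond, C9 is a methylene next to S7, and S7 bears O4 and a further oxygen. The step as drawn is `N#Cc1ccc([C@H:2]2[CH:1]=[CH:8][CH2:9][S@:7](=O)[O:4]2)cc1>>N#Cc1ccc(/[CH:2]=[CH:1]/[CH:8]=[CH2:9])cc1.O=[S:7]=[O:4]`. As drawn, from left to right, this step is a retro-hetero-Diels-Alder loss of sulfur dioxide from a sultine to a diene. What has to change? C9-S7 and C2-O4 break, C8-C1 drops to a single bond, and C1-C2, C9-C8 and S7-O4 rise to double bonds.

What should such a change cost? The forecaster reasoned that six electrons move in a cyclic array. It expected partial positive character at the benzylic C2 to spread into the aromatic ring. It thought the cyano group should counteract this only slightly. The forecaster judged the breaking carbon-oxygen bond to be soft. It concluded that the barrier should lie under that of an all-carbon adduct. And where should the step end? The forecaster reasoned that losing two single bonds to gain one pi bond and a very stable sulfur dioxide should come close to balance. It expected the products to lie above the reactant, with the conjugation of the aryl diene paying back part of the cost.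

Before any number can be tested, one must ask which number is meant. Barriers are counted from the reactant at its lowest located minimum; unless something else is named they are given in electronic energy, in the gas phase, at ωB97M-V/def2-TZVP//B3LYP-D3(BJ)/def2-SVP. On that footing the calculation gives a 21.8 kcal/mol barrier in electronic energy above the reactant at its lowest located minimum at ωB97M-V/def2-TZVP//B3LYP-D3(BJ)/def2-SVP in the gas phase. The blind forecast of 19.0 kcal/mol for the barrier in electronic energy above the reactant at its lowest located minimum at ωB97M-V/def2-TZVP//B3LYP-D3(BJ)/def2-SVP in the gas phase lies 2.8 kcal/mol under the calculated value.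

Is bare electronic energy the right quantity to quote? With zero-point energy the calculation has a 20.4 kcal/mol barrier in electronic energy with zero-point energy above the reactant at its lowest located minimum at ωB97M-V/def2-TZVP//B3LYP-D3(BJ)/def2-SVP in the gas phase. Taken as an enthalpy, the climb is a 20.5 kcal/mol barrier in enthalpy above the reactant at its lowest located minimum at ωB97M-V/def2-TZVP//B3LYP-D3(BJ)/def2-SVP in the gas phase. The free energy comes to a 20.5 kcal/mol barrier in free energy (harmonic, 1 atm) above the reactant at its lowest located minimum at ωB97M-V/def2-TZVP//B3LYP-D3(BJ)/def2-SVP in the gas phase. What of the low modes? Their treatment gives a 20.3 kcal/mol barrier in free energy (low modes after Grimme, 1 atm) above the reactant at its lowest located minimum at ωB97M-V/def2-TZVP//B3LYP-D3(BJ)/def2-SVP in the gas phase. A standard state is the reference to which every species in a free energy is referred, a fixed pressure for a gas or a fixed concentration for a dissolved species. On the concentration reference the figure is a 20.3 kcal/mol barrier in free energy (low modes after Grimme, 1 M) above the reactant at its lowest located minimum at ωB97M-V/def2-TZVP//B3LYP-D3(BJ)/def2-SVP in the gas phase.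

From where else could the count start? The minimum at the reactant end of the path is a starting point of its own, and from there the calculation has a 21.8 kcal/mol barrier in electronic energy above the minimum at the reactant end of the path at ωB97M-V/def2-TZVP//B3LYP-D3(BJ)/def2-SVP in the gas phase.

Where does the step lead? The geometry calculation has a 3.6 kcal/mol reaction energy in electronic energy between the minima at the two ends of the path at B3LYP-D3(BJ)/def2-SVP in the gas phase. The path ends carry a 4.1 kcal/mol reaction energy in electronic energy between the minima at the two ends of the path at ωB97M-V/def2-TZVP//B3LYP-D3(BJ)/def2-SVP in the gas phase. The separated molecules show a 5.8 kcal/mol reaction energy in electronic energy between the separate, relaxed molecules of the two sides at ωB97M-V/def2-TZVP//B3LYP-D3(BJ)/def2-SVP in the gas phase. The blind forecast of 6.0 kcal/mol for the reaction energy in electronic energy between the separate, relaxed molecules of the two sides at ωB97M-V/def2-TZVP//B3LYP-D3(BJ)/def2-SVP in the gas phase lies 0.2 kcal/mol over the calculated value and counts as a hit.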